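Look at the two structures the way the forecaster did, with no number at hand. The forecaster thought at once of a shift of a whole group. The reactant is `C=C(C(N)=O)/C(N)=N/C` and the product is `C=C=C(N)N(C)C(N)=O`. With labels on the reacting atoms the step reads `C=[C:9]([C:2](N)=O)/[C:5](N)=[N:4]/C>>C=[C:9]=[C:5](N)[N:4](C)[C:2](N)=O`. C2 is the carbon of the carbamoyl group, bearing its oxygen and its amino group. In the reactant it hangs on C9, the carbon that also bears the terminal methylene. In the product it hangs on N4, the nitrogen with the methyl group. C5 stands between C9 and N4.

Which bonds have to change? C2-C9 breaks. C2-N4 forms. C2, C9, C5 and N4 make a ring of four atoms at the transition state, C5-N4 drops from a double to a single bond, and the product is drawn with two cumulated double bonds at C9.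

Now the reasoning toward a barrier. The forecaster argued that the carbonyl carbon could take up the lone pair of the nitrogen while the old bond was still partly there, and it thought that this would ease the shift. The forecaster reasoned that a ring of four atoms would still be costly. It reasoned that the product would give up the conjugation of the reactant and would have to pay for the cumulated double bonds, so the step should climb in energy. On both counts the forecaster expected a barrier of some height.

What about the look of the saddle point? The forecaster reasoned that a product lying above the reactant should pull the transition state toward the product side. It expected the old bond from C2 to be stretched a good deal, and it expected the new bond from C2 to be fairly short already. The forecaster judged the transition state to be late.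

Now turn to the calculation, geometry before energy. How long are the two bonds? The saddle point found by the calculation shows lengths of 1.57 Å for C2-N4 and 2.05 Å for C2-C9 at the transition state. For reference, the calculation gives a C2-C9 distance of 1.53 Å at the reactant end of the path. It also gives a C2-N4 distance of 1.40 Å at the product end of the path. The saddle point carries a single imaginary frequency of 281i cm-1, and within that mode C2-C9 makes up 91% of the stretching of the two forming and breaking bonds in the imaginary mode.

How far have the bonds changed? A word on terms is needed here: the bond orders are of Wiberg's kind, in the IAO basis and the charges are IAO charges. By the calculation, C2-N4 has covered 67% of the way to its product bond order at the transition state, and C2-C9 has covered 55% of the way to its product bond order. On average, the two forming and breaking bonds have made 61% of their change in bond order on average. You can follow the charges as well. The calculation gives C9 with a charge of -0.07 e at the reactant end of the path and then C9 with a charge of -0.26 e at the transition state.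

How high is the climb? A word on the convention: what follows is electronic energy at B3LYP-D3(BJ)/def2-SVP in the gas phase wherever nothing else is named, with each barrier counted from the minimum at the reactant end of the path. The calculation gives a barrier of 59.1 kcal/mol in electronic energy above the minimum at the reactant end of the path at B3LYP-D3(BJ)/def2-SVP in the gas phase. Across the levels, the same saddle point gives a barrier in electronic energy above the minimum at the reactant end of the path in the gas phase of 59.6 kcal/mol at M06-2X/def2-TZVP, 59.0 kcal/mol at ωB97M-V/def2-TZVP and 59.1 kcal/mol at B3LYP-D3(BJ)/def2-SVP. For the step as a whole the calculation gives a reaction energy of 23.9 kcal/mol in electronic energy between the minima at the two ends of the path at B3LYP-D3(BJ)/def2-SVP in the gas phase.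

Now take the items one at a time. On the position of the transition state: the blind forecast that the transition state would be late holds: this is a late transition state. On the breaking bond: the blind forecast of 2.15 Å for C2-C9 at the transition state came out 0.10 Å too long, which counts as a hit. On the forming bond: the forecast of 1.85 Å for C2-N4 came out 0.28 Å too long. On the barrier: the blind forecast of 40.0 kcal/mol for the barrier in electronic energy above the minimum at the reactant end of the path at B3LYP-D3(BJ)/def2-SVP in the gas phase came out 19.1 kcal/mol too low.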